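`C[SiH:9](C)[CH2:1]/[CH:7]=[CH:6]/c1cccc([N+](=O)[O-])c1>>C[SiH:9](C)[C@H:6](c1cccc([N+](=O)[O-])c1)[CH:7]=[CH2:1]`

`C[SiH:9](C)[CH2:1]/[CH:7]=[CH:6]/c1ccccc1Cl>>C[SiH:9](C)[C@@H:6](c1ccccc1Cl)[CH:7]=[CH2:1]`

One class holds both reactions shown: taken from left to right as drawn, either one is a 1,3-silyl shift of an allylsilane.

The single change between the two reactions is the ring on C6: the 3-nitrophenyl member carries a 3-nitrophenyl group there, and the 2-chlorophenyl member carries a 2-chlorophenyl group. On the left-hand side of each reaction stands an allylsilane, in which Si9, bearing one hydrogen and two methyl groups, is attached to the methylene carbon C1 at one end of the three-carbon chain C1, C7, C6. The ring stands at the other end of that chain. On the right-hand side stands an isomer in which Si9 is attached to C6, and C6 bears a vinyl group made up of C7 and the methylene end C1. In both reactions, the Si9-C6 bond forms and the Si9-C1 bond breaks. C1-C7 rises to a double bond, and C7-C6 drops to a single bond. The changed group is attached directly to C6 on both sides of both reactions, so it sits on an atom whose bonds change. Within that group, the nitro group of the 3-nitrophenyl member stands in the meta position, one ring atom away from the ring carbon bonded to C6. The chlorine of the 2-chlorophenyl member stands in the ortho position, on a ring carbon directly adjacent to the ring carbon bonded to C6.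

A reaction energy is, for both members, the difference between the reactant and the product, each at its lowest located minimum, left-hand side subtracted from right-hand side; the same structures, optimised at B3LYP-D3(BJ)/def2-SVP, are used for both kinds of energy, and the harmonic frequencies come from that level; reaction energies are ranked with their signs, the more negative being the lower, and not ranked at 1.0 kcal/mol or less apart; what is compared throughout is the reaction energy at B3LYP-D3(BJ)/def2-SVP in the gas phase; the zero-point-corrected energy of a molecule is its electronic energy together with what its harmonic vibrations hold at absolute zero. In electronic energy, 5.5 kcal/mol is computed as the reaction energy of the 3-nitrophenyl member, 3.9 kcal/mol as that of the 2-chlorophenyl member: a difference of 1.6 kcal/mol, and the 2-chlorophenyl member lies lower. The reaction energies in the zero-point-corrected energy are 5.4 kcal/mol (the 3-nitrophenyl member) and 3.9 kcal/mol (the 2-chlorophenyl member), so that the 2-chlorophenyl member lies 1.5 kcal/mol lower. Subtracting the 3-nitrophenyl member's reaction energy from the 2-chlorophenyl member's gives the energy of a formal exchange: the 2-chlorophenyl member's reaction forwards, the 3-nitrophenyl member's backwards. The step from electronic energy to the zero-point-corrected energy changes the reaction energy of the 3-nitrophenyl member by -0.1 kcal/mol and that of the 2-chlorophenyl member by 0.0 kcal/mol; the difference reads -1.6 kcal/mol in electronic energy and -1.5 kcal/mol in the zero-point-corrected energy and so changes by 0.1 kcal/mol. For this class the count runs over 241 pairs, which draw on 183 reactions: signs aside, the median is 0.2 kcal/mol for a reaction energy's shift and 0.2 kcal/mol for a difference's change, and 0.3 kcal/mol bounds the change in eight pairs out of ten; ranking is possible in electronic energy for 133 pairs: in the zero-point-corrected energy the ranking comes out the same in 120, opposite in none, too close to call in 13; that count includes this pair. On a further pair from this class, the difference in electronic energy is kept as the estimate in the zero-point-corrected energy, with 0.3 kcal/mol either way covering eight cases out of ten; in 120 of the 133 ranked pairs the lower member stays the same; for a single reaction energy the median shift, 0.2 kcal/mol, is not above the 0.2 kcal/mol by which a difference changes; agreement between the two settings is counted; the accuracy of the harmonic treatment is a separate matter. For this pair the rule is off by 0.1 kcal/mol, a miss within the 0.3 kcal/mol that covers eight pairs in ten; the ranking is the same both times: the 2-chlorophenyl member lies lower in electronic energy and in the zero-point-corrected energy.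

How often such an estimate holds was counted on some computed cases of the class; for further cases it may hold less often.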